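How high is the barrier for `O=c1o[cH:1][cH:7][cH:4][cH:8]1.CC(=O)O[CH:2]=[CH2:6]>>CC(=O)O[C@H:2]1[C@@H:8]2C(=O)O[C@@H:1]([CH:7]=[CH:4]2)[CH2:6]1`, and how far apart are the reacting carbons at the transition state?

The forecaster thought the pyrone ring would act as the diene through its ends C1 and C8. It reasoned that the alkene with its ester group would bring C2 and C6 to those ends. As drawn, from left to right, this step is a Diels-Alder reaction of a 2-pyrone with an alkene. Partner A is `O=c1[cH:8][cH:4][cH:7][cH:1]o1`, which bears C1, C4, C7 and C8, and partner B is `[CH2:6]=[CH:2]OC(C)=O`, which bears C2 and C6.

Let us read the drawing carefully before going on. C1 carries the ring oxygen, C8 stands next to the carbonyl carbon, C2 carries the ester oxygen, and C6 is the methylene end of the alkene. Two bonds form as drawn, C8-C2 and C1-C6, and in the product C4-C7 stands as a double bond, while C2-C6, C7-C1 and C8-C4 have become single bonds.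

Now back to the forecaster, who had three questions to settle from this drawing alone. The forecaster reasoned that the ring would have to give up some stabilization. It thought the alkene a poor partner too, and it expected both to push the barrier up. The forecaster reasoned that the oxygen on C2 would push electron density onto C6. It judged C1 the more electrophilic end of the diene. It expected C1 and C6 to pair up, with that bond well advanced at the transition state. C8-C2 should lag and stay much longer. The forecaster pictured a central transition state overall.

With those expectations laid out, we can turn to the calculation and take one question at a time. Start with the saddle point itself, which has a single imaginary frequency of 547i cm-1. The path runs in one stage.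

Your second question, the distances, can be answered straight from this structure. Take the contact at the oxygen-bearing ring carbon: the optimised structure has a C1-C6 distance of 2.05 Å at the transition state. The forecast of 2.15 Å for C1-C6 proved 0.10 Å too long, which counts as a hit.

Across the ring, the contact at the carbon beside the carbonyl group comes out as a C8-C2 distance of 2.35 Å. The forecast of 2.45 Å for C8-C2 proved 0.10 Å too long, which counts as a hit.

For scale, the finished product has a C1-C6 distance of 1.54 Å at the product end of the path and a C8-C2 distance of 1.56 Å. The motion over the saddle point involves both contacts: of the stretching of the two forming bonds in the imaginary mode, C1-C6 makes up 66%, and of the stretching of the two forming bonds in the imaginary mode, C8-C2 makes up 34%.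

Distances alone leave open how much bonding is present, so we need one more measure. Here the charges are IAO charges and the bond orders are of Wiberg's kind, in the IAO basis, at B3LYP-D3(BJ)/def2-SVP. The saddle point has a C1-C6 bond order of 0.47 at the transition state and a C8-C2 bond order of 0.31. Inside the ring stand a C4-C7 bond order of 1.50, a C8-C4 bond order of 1.37 and a C7-C1 bond order of 1.31. The old alkene link shows a C2-C6 bond order of 1.43.

How far have the new bonds come? C1-C6 has covered 48% of the way to its product bond order, and C8-C2 has covered 33% of the way to its product bond order. The two forming bonds have made 40% of their change in bond order on average. The blind forecast that the transition state would be central holds: this is a central transition state.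

Some charge also passes between the molecules: partner A has taken up 0.07 e of charge at the transition state, and partner B has given up 0.07 e of charge at the transition state. The frontier orbitals of the two separate molecules offer two possible pairings. The gap from the HOMO of partner A to the LUMO of partner B at B3LYP-D3(BJ)/def2-SVP, 6.2 eV, is larger than the gap from the HOMO of partner B to the LUMO of partner A at B3LYP-D3(BJ)/def2-SVP, 5.1 eV.

That brings us to your first question, the energies, and the setting, unless another is named: electronic energy, ωB97M-V/def2-TZVP//B3LYP-D3(BJ)/def2-SVP, the gas phase, with a barrier measured from the complex of the two partners. The saddle point can be split into the cost of bending each molecule and what the bent molecules gain from each other. The electronic distortion energy of partner A at B3LYP-D3(BJ)/def2-SVP in the gas phase, 23.1 kcal/mol, is larger than that of partner B, 11.7 kcal/mol. Against that cost stands an electronic interaction energy of -18.8 kcal/mol between the two distorted partners at the transition state at B3LYP-D3(BJ)/def2-SVP in the gas phase.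

Over the whole step, the calculation arrives at a -26.3 kcal/mol reaction energy in electronic energy between the minima at the two ends of the path at ωB97M-V/def2-TZVP//B3LYP-D3(BJ)/def2-SVP in the gas phase.

Last comes the climb itself. Level after level on the same structures (the saddle point and the minima on both sides, from B3LYP-D3(BJ)/def2-SVP), the barrier in electronic energy above the complex of the two partners in the gas phase reads 22.5 kcal/mol at B3LYP-D3(BJ)/def2-SVP, 23.6 kcal/mol at M06-2X/6-311+G(d,p), 18.9 kcal/mol at PBE0-D3(BJ)/def2-SVP, 27.2 kcal/mol at ωB97X-D/def2-TZVP and 25.2 kcal/mol at ωB97M-V/def2-TZVP. The blind forecast of 24.0 kcal/mol for the barrier in electronic energy above the complex of the two partners at ωB97M-V/def2-TZVP//B3LYP-D3(BJ)/def2-SVP in the gas phase proved 1.2 kcal/mol too low, which counts as a hit.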